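Which groups sit at the reacting atoms in `O=[C:6]1[CH2:9][CH:2]=[C:1](C2CC2)[C@H:4](c2ccccc2)[O:5]1>>O=[C:6]=[O:5].c1ccc(/[CH:4]=[C:1](\C2CC2)[CH:2]=[CH2:9])cc1`? A phenyl group and a hydrogen sit on C4, a cyclopropyl group sits on C1, right next door, C2 carries one hydrogen and C9 carries two.

The step drawn here, read from left to right, is a retro-hetero-Diels-Alder loss of carbon dioxide from a 3,6-dihydro-2-pyranone to a diene.

What is the starting molecule? It is a six-membered ring closed through an ester group: walk round it and you meet O5, C6, C9, C2, C1 and C4, and then O5 again. C6 is the carbonyl carbon. Besides its carbonyl oxygen, it is bonded to the ring oxygen O5 on one side and to the methylene carbon C9 on the other. C9 links this carbonyl carbon to the one carbon-carbon double bond of the ring, C2-C1. C4 is the one stereocentre drawn, and it joins C1 to the ring oxygen O5.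

Which bonds must change? Read the two sides of the reaction against each other. Two bonds break, both of them in the ring: C9-C6 breaks and C4-O5 breaks. The ring is open at two places, and it falls into two molecules. What leaves? C6 leaves with both of its oxygens: O5-C6 rises to a double bond, and C6 now bears two double bonds to oxygen, as carbon dioxide. What remains is a chain of four carbons, C4, C1, C2 and C9, and the diene is new in it: C9-C2 rises to a double bond, C1-C4 rises to a double bond, and C2-C1 drops to a single bond between them. C9 is now a methylene end, and C4 bears the phenyl group, its hydrogen and the new double bond. The phenyl ring and the three-membered ring come through with their own bonds as they were. As drawn, the phenyl and cyclopropyl groups stand cis across C1-C4.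

B3LYP-D3(BJ)/def2-SVP for energies, geometries and harmonic frequencies alike, an ideal gas at 298.15 K and 1 atm; in this class one molecule passes through the saddle point, and barriers count from the reactant at its lowest located minimum. Added here are the changes in zero-point energy and thermal enthalpy and the entropy term, which is minus the temperature times the change in entropy. A correction of -1.7 kcal/mol leads from 34.2 kcal/mol in electronic energy to 32.5 kcal/mol in free energy. 491 reactions of the class are counted: their median correction is -2.2 kcal/mol, and four of five run from -2.9 kcal/mol to -1.4 kcal/mol; here it lies inside that range. What to try on a further reaction of the class: take off 2.2 kcal/mol, allow a margin of 0.8 kcal/mol; at least four cases in five stayed inside that. Here: 32.0 kcal/mol with the median correction, 32.5 kcal/mol by the calculation: 0.5 kcal/mol apart, inside the margin.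

How often such an estimate holds was counted on some computed cases of the class; for further cases it may hold less often.

This step's electronic barrier is better taken from ωB97M-V/def2-TZVP, which on the same geometries gives 41.5 kcal/mol.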